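The bonds to be made and broken are read from the labelled reaction `C/[N:2]=[N+:8](\C)[N-:5]C(=O)C(F)(F)F.COC[CH:1]=[CH2:9]>>COC[C@H:1]1[N:5](C(=O)C(F)(F)F)[N:8](C)[N:2](C)[CH2:9]1`: N2-C9 and N5-C1 form, N2-N8 drops to a single bond, and C9-C1 drops to a single bond. The step drawn here, read from left to right, is a 1,3-dipolar cycloaddition of an azimine to an alkene. The azimine `C/[N:2]=[N+:8](\C)[N-:5]C(=O)C(F)(F)F` holds a chain of three nitrogens. N2, at one end of the chain, bears a methyl group and is joined by a double bond to N8. N8, the central atom, bears a second methyl group and the formal positive charge. N5, at the other end, is joined to N8 by a single bond and bears the formal negative charge and a trifluoroacetyl group, whose carbonyl carbon is bonded directly to N5. The alkene `COC[CH:1]=[CH2:9]` is a terminal one: C9 is an unsubstituted methylene end with two hydrogens, and C1 carries one hydrogen and a methoxymethyl group. The pairing of the ends is fixed by the drawn product: N2 meets the methylene end C9, and N5, the nitrogen with the trifluoroacetyl group, meets C1, the carbon with the methoxymethyl group. At the saddle point the reacting atoms form a ring of five atoms, and the transition state is endo. The product `COC[C@H:1]1[N:5](C(=O)C(F)(F)F)[N:8](C)[N:2](C)[CH2:9]1` holds a new saturated ring of three nitrogens and two carbons, closed by the new bonds N2-C9 and N5-C1. Its formal charges are gone: N2 and N8 each bear a methyl group, N5 bears the trifluoroacetyl group, and C1, now a stereocentre, bears the methoxymethyl group. Barriers from the separated molecules, in electronic energy, in the gas phase, on geometries optimised at B3LYP-D3(BJ)/def2-SVP. +7.3 kcal/mol: by so much this step's barrier moves from B3LYP-D3(BJ)/def2-SVP, 2.7 kcal/mol, to B3LYP-D3(BJ)/def2-TZVP, 10.0 kcal/mol. Eight of ten of the 154 steps of its class computed alike show a move between +4.5 kcal/mol and +7.8 kcal/mol, with a median of +6.4 kcal/mol: this step lies inside that span. Add the class's median to a barrier at B3LYP-D3(BJ)/def2-SVP: in eight of ten or more of these steps the sum lay within 1.9 kcal/mol of the barrier at B3LYP-D3(BJ)/def2-TZVP; on a next step of the class allow for as much. Tried on this step: 9.1 kcal/mol expected, 10.0 kcal/mol found at B3LYP-D3(BJ)/def2-TZVP: off by 0.9 kcal/mol, inside the allowance.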